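The groups on the reacting atoms can be read straight off the drawing: `C[C:6](=[CH2:5])/[C:3](N)=[N:8]/O>>C[C:6]1=[C:3](N)[N:8](O)[CH2:5]1`. On the left, C3 bears an amino group, C6 next to it bears a methyl group, C5 is a bare methylene end, and N8 bears a hydroxyl group. One molecule goes in and one comes out, so this step is a ring closure within a single molecule. By its class are meant the steps of two public data sets, computed anew, that share its pattern of bonds formed, broken and changed in order between the same elements.

The reactant is an open chain with a branch at C6. C5 is joined to C6 by a double bond, C6 to C3 by a single bond, and C3 to N8 by a double bond. The four reacting atoms therefore run in a row, C5, C6, C3, N8, with a double bond at each end of the row and a single bond in the middle. The two ends of that row, C5 and N8, are unbonded in the reactant. Neither side carries a formal charge, and every hydrogen stays on the atom that holds it in the drawing.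

Across the step, C5-N8 forms and joins the two ends of the row. C6-C5 drops to a single bond. C3-C6 rises to a double bond. C3-N8 drops to a single bond. At the saddle point the reacting atoms form a ring of four atoms.

What is new in the product is a ring of four atoms, three carbons and one nitrogen, closed by the bond from the methylene C5 to N8, which now carries its hydroxyl group as a ring nitrogen. The one double bond of that ring lies between C3, with its amino group, and C6, with its methyl group.

Counted from the minimum at the reactant end of the path: electronic energies, gas phase, geometries from B3LYP-D3(BJ)/def2-SVP throughout. At B3LYP/def2-SVP this step's barrier is 43.0 kcal/mol, at B3LYP-D3(BJ)/def2-SVP 43.7 kcal/mol: a move by +0.7 kcal/mol. That move has a median of -0.1 kcal/mol in its class (261 steps computed alike) and runs from -0.7 kcal/mol to +0.4 kcal/mol in eight of ten: this step lies over the upper end of that span. The class's median move, -0.1 kcal/mol, is small: what counts on a next step of this class computed alike is the allowance: the barrier at B3LYP/def2-SVP with the median added came within 0.6 kcal/mol of the barrier at B3LYP-D3(BJ)/def2-SVP in eight of ten or more of these steps. For this step the sum did not come within the allowance: 42.9 kcal/mol, 0.8 kcal/mol from its barrier at B3LYP-D3(BJ)/def2-SVP; taken as it is, the barrier at B3LYP/def2-SVP misses that at B3LYP-D3(BJ)/def2-SVP by 0.7 kcal/mol; this step is itself among the 261 steps counted.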